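`CC(C)(C)[C:8](=[CH2:6])[CH-:2][N+:1]#[C:7]C`

A tert-butyl group sits on C8, and C8 also carries the methylene end C6 through a double bond. A methyl group sits on C7, and C7 is joined to N1 by a triple bond. N1 bears the formal positive charge. C2, the carbon beside it, bears the formal negative charge and one hydrogen, and it links N1 to C8. So the chain runs C6, C8, C2, N1, C7, and its two outer atoms, C6 and C7, share no bond in the reactant.

The step as drawn is `CC(C)(C)[C:8](=[CH2:6])[CH-:2][N+:1]#[C:7]C>>CC(C)(C)[C:8]1=[CH:2][N:1]=[C:7](C)[CH2:6]1`. As drawn, from left to right, this step is a 1,5-electrocyclisation of a C-vinyl nitrile ylide.

For what comes, the bond orders are of Wiberg's kind, in the IAO basis and the charges are IAO charges. Reading the two sides against each other, one bond forms: C7-C6. The product as drawn holds a five-membered ring and carries no formal charges. The drawing moves other bonds as well: C2-C8 rises to a double bond, C8-C6 drops to a single bond, and C7-N1 is drawn triple on the left and double on the right. In the product C7 keeps its methyl group and C8 keeps its tert-butyl group. C6 is now a ring methylene between C7 and C8, and N1 is bonded to C2 and C7.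

What the drawing leaves open is the energy of all this and the place of the transition state on the path. Energies now enter, and energies are given in electronic energy at B3LYP-D3(BJ)/def2-SVP in the gas phase, unless something else is named, and a barrier is counted from the minimum at the reactant end of the path. The path runs in one stage. C7 and C6 are the atoms to watch along the way. At 1% of the stretch of the path in which the bonds change the electronic energy at B3LYP-D3(BJ)/def2-SVP in the gas phase is 8.9 kcal/mol above the minimum at the reactant end of the path, with C7-C6 at 2.83 Å (bond order 0.13).

How high is the barrier to closing C7-C6? The calculation gives a barrier of 12.6 kcal/mol in electronic energy above the minimum at the reactant end of the path at B3LYP-D3(BJ)/def2-SVP in the gas phase. Beside it stands a barrier of 10.4 kcal/mol in electronic energy above the minimum at the reactant end of the path at ωB97M-V/def2-TZVP//B3LYP-D3(BJ)/def2-SVP in the gas phase.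

How far has the bond change come at the transition state? Judged by how far the bond change has come at the transition state, 24% (under 40% early, over 60% late), the transition state is early; the per cent of the stretch says where it lies on the way, which is another measure.

Where does the transition state lie along the stretch? The transition state comes at 32% of the stretch of the path in which the bonds change. C7 and C6 are again the atoms to look at there. At 32% of the stretch of the path in which the bonds change the electronic energy at B3LYP-D3(BJ)/def2-SVP in the gas phase is 12.6 kcal/mol above the minimum at the reactant end of the path, with C7-C6 at 2.46 Å (bond order 0.30). At 32% of that stretch the path is not yet at its end: the energy there lies 56.5 kcal/mol above the minimum at the product end of the path. The step as a whole has a reaction energy of -43.9 kcal/mol in electronic energy between the minima at the two ends of the path at B3LYP-D3(BJ)/def2-SVP in the gas phase. B3LYP-D3(BJ)/def2-SVP puts this step's reaction energy too high: on the same geometries ωB97M-V/def2-TZVP gives -52.4 kcal/mol.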